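In `CO[c:6]1[cH:9][cH:1]oc(=O)[cH:2]1.C[C:4]#[C:8]C>>CO[C:6]1=[CH:9][C@H:1]2OC(=O)[C@@H:2]1[C:4](C)=[C:8]2C`, a methoxy group sits on C6, the lactone carbonyl carbon stands next to C2, and the ring oxygen is bonded to C1. Each alkyne carbon, C4 and C8, bears one methyl group. Two bonds form, C2-C4 and C1-C8, and the ring oxygen and carbonyl carbon remain as a bridge between C1 and C2.

The step drawn here, read from left to right, is a Diels-Alder reaction of a 2-pyrone with an alkyne.

What should the structures say about the barrier? The forecaster mistakenly reasoned that the methoxy group pushed density toward C1 and C9, when in fact it donates mainly to C2. The forecaster reasoned that the carbonyl pulled density from C2. The forecaster judged the dialkyl alkyne a sluggish partner that offered no strong match of donor and acceptor. The pyrone ring would also have to give up some delocalization at the saddle point, and that cost should raise the barrier.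

What should the balance of the step be? The forecaster reasoned that turning a triple bond into a double bond and forming two carbon-carbon single bonds should pay strongly. The lost delocalization and the bridged bicycle should take back part of that gain.

How high is the climb? What follows is electronic energy at ωB97M-V/def2-TZVP on geometries from B3LYP-D3(BJ)/def2-SVP in the gas phase wherever nothing else is named, with each barrier counted from the separated molecules. The calculation gives a 29.3 kcal/mol barrier in electronic energy above the separated molecules at ωB97M-V/def2-TZVP//B3LYP-D3(BJ)/def2-SVP in the gas phase. The blind forecast of 29.0 kcal/mol for the barrier in electronic energy above the separated molecules at ωB97M-V/def2-TZVP//B3LYP-D3(BJ)/def2-SVP in the gas phase lies 0.3 kcal/mol under the calculated value and counts as a hit.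

Which kind of energy is meant? With zero-point energy in the count, the step shows a 30.4 kcal/mol barrier in electronic energy with zero-point energy above the separated molecules at ωB97M-V/def2-TZVP//B3LYP-D3(BJ)/def2-SVP in the gas phase. Enthalpy brings a 29.6 kcal/mol barrier in enthalpy above the separated molecules at ωB97M-V/def2-TZVP//B3LYP-D3(BJ)/def2-SVP in the gas phase.

The free energy of activation is the free-energy difference between the saddle point and the reactants in their chosen standard state. Here the step has a 42.8 kcal/mol barrier in free energy (harmonic, 1 atm) above the separated molecules at ωB97M-V/def2-TZVP//B3LYP-D3(BJ)/def2-SVP in the gas phase. The treatment of the low modes gives a 42.9 kcal/mol barrier in free energy (low modes after Grimme, 1 atm) above the separated molecules at ωB97M-V/def2-TZVP//B3LYP-D3(BJ)/def2-SVP in the gas phase. The change of standard state gives a 40.9 kcal/mol barrier in free energy (harmonic, 1 M) above the separated molecules at ωB97M-V/def2-TZVP//B3LYP-D3(BJ)/def2-SVP in the gas phase. Both changes at once give a 41.0 kcal/mol barrier in free energy (low modes after Grimme, 1 M) above the separated molecules at ωB97M-V/def2-TZVP//B3LYP-D3(BJ)/def2-SVP in the gas phase.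

How far does the number depend on the method? On the same geometries, the barrier in electronic energy above the separated molecules in the gas phase, always with the saddle point and the minima on both sides as optimised at B3LYP-D3(BJ)/def2-SVP, comes to 25.0 kcal/mol at B3LYP-D3(BJ)/def2-SVP, 28.0 kcal/mol at M06-2X/6-311+G(d,p), 22.8 kcal/mol at PBE0-D3(BJ)/def2-SVP, 31.9 kcal/mol at ωB97X-D/def2-TZVP and 29.3 kcal/mol at ωB97M-V/def2-TZVP. One at a time, set against B3LYP-D3(BJ)/def2-SVP, M06-2X/6-311+G(d,p)//B3LYP-D3(BJ)/def2-SVP raises the barrier, counted from the separated molecules, by 3.0 kcal/mol, both in electronic energy in the gas phase. In the same comparison, set against B3LYP-D3(BJ)/def2-SVP, PBE0-D3(BJ)/def2-SVP//B3LYP-D3(BJ)/def2-SVP lowers the barrier, counted from the separated molecules, by 2.2 kcal/mol, both in electronic energy in the gas phase. The third shift is plain too: set against B3LYP-D3(BJ)/def2-SVP, ωB97X-D/def2-TZVP//B3LYP-D3(BJ)/def2-SVP raises the barrier, counted from the separated molecules, by 6.9 kcal/mol, both in electronic energy in the gas phase.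

What does a continuum around the molecules do? Going from the gas phase to a conductor-like polarizable continuum model of toluene at B3LYP-D3(BJ)/def2-SVP, in electronic energy, moves the barrier, counted from the separated molecules, by 0.5 kcal/mol, which counts as about the same. The second model of that medium adds this: going from the gas phase to the SMD (solvation model based on density) continuum model of toluene at B3LYP-D3(BJ)/def2-SVP, in electronic energy, raises the barrier, counted from the separated molecules, by 1.3 kcal/mol. For the polar medium, going from the gas phase to a conductor-like polarizable continuum model of acetonitrile at B3LYP-D3(BJ)/def2-SVP, in electronic energy, moves the barrier, counted from the separated molecules, by 0.8 kcal/mol, which counts as about the same. With its second model, going from the gas phase to the SMD (solvation model based on density) continuum model of acetonitrile at B3LYP-D3(BJ)/def2-SVP, in electronic energy, raises the barrier, counted from the separated molecules, by 1.2 kcal/mol.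

Where does the step lead? The path has a reaction energy in electronic energy between the minima at the two ends of the path at B3LYP-D3(BJ)/def2-SVP in the gas phase that comes to -29.1 kcal/mol. It also has a reaction energy in electronic energy between the minima at the two ends of the path at ωB97M-V/def2-TZVP//B3LYP-D3(BJ)/def2-SVP in the gas phase that comes to -33.0 kcal/mol. The step has a reaction energy in electronic energy between the separate, relaxed molecules of the two sides at ωB97M-V/def2-TZVP//B3LYP-D3(BJ)/def2-SVP in the gas phase that comes to -34.4 kcal/mol. The blind forecast of -18.0 kcal/mol for the reaction energy in electronic energy between the separate, relaxed molecules of the two sides at ωB97M-V/def2-TZVP//B3LYP-D3(BJ)/def2-SVP in the gas phase lies 16.4 kcal/mol over the calculated value.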